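`COC/[N:4]=[CH:1]/[CH:5]=[N+:7]=[N-:3]`

How does the bond N4-N3 get made in `COC/[N:4]=[CH:1]/[CH:5]=[N+:7]=[N-:3]>>COC[n:4]1[cH:1][cH:5][n:7][n:3]1`, and which bonds have to be broken for it?

The step drawn here, read from left to right, is a ring closure of an alpha-diazoimine to a 1,2,3-triazole. The one bond to make is N4-N3, and no bond breaks outright. The reactant is an open chain. N4 is an imine nitrogen, double-bonded to C1 and carrying the methoxymethyl group. C1 and C5 each bear one hydrogen and are joined by a single bond. C5 is double-bonded to N7, which is double-bonded to the terminal N3; N7 has the formal positive charge and N3 the formal negative one. Joining N4 to N3 closes a five-membered ring through C1, C5 and N7. In that ring N4-C1 and C5-N7 drop to single bonds, C1-C5 rises to a double bond, and the formal charges are gone.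

Barriers from the reactant at its lowest located minimum, in electronic energy, in the gas phase, on geometries optimised at B3LYP-D3(BJ)/def2-SVP. This step's barrier reads 8.1 kcal/mol at B3LYP-D3(BJ)/def2-SVP and 9.1 kcal/mol at B3LYP-D3(BJ)/def2-TZVP, a move by +1.0 kcal/mol. The moves of 92 steps computed alike in its class have the median +1.1 kcal/mol; the middle eight tenths reach from +0.6 kcal/mol to +1.3 kcal/mol: this step lies inside that span. On a next step computed alike the B3LYP-D3(BJ)/def2-SVP barrier and the class's median together estimate the barrier that B3LYP-D3(BJ)/def2-TZVP would give, allowance 0.5 kcal/mol: in eight of ten cases or more a counted step stayed within the allowance. With nothing added this step's barriers at B3LYP-D3(BJ)/def2-SVP and at B3LYP-D3(BJ)/def2-TZVP lie 1.0 kcal/mol apart; the median puts the sum at 9.2 kcal/mol, a distance of 0.1 kcal/mol: within the allowance. The 92 steps counted include this step.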